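`C=C/[CH:8]=[CH:7]\[CH:4]=[CH:5]/[CH2:2]C1CCC1>>C=C[CH2:8]/[CH:7]=[CH:4]\[CH:5]=[CH:2]\C1CCC1`

`C=C/[CH:8]=[CH:7]\[CH:4]=[CH:5]/[CH2:2]Cc1ccccc1>>C=C[CH2:8]/[CH:7]=[CH:4]\[CH:5]=[CH:2]\Cc1ccccc1`

Each of the two reactions drawn here, read from left to right, is a [1,5]-sigmatropic hydrogen shift.

The single change between the two structures is the group on C2: the cyclobutyl member carries a cyclobutyl group there, a four-membered carbon ring joined through one ring carbon, and the benzyl member carries a benzyl group, a methylene linked to a benzene ring. The rest of the two reactants is identical. Each is an open-chain triene: a terminal vinyl group is attached to C8, C8 is double-bonded to C7, C7 is joined to C4, C4 is double-bonded to C5, and C5 is joined to C2, a saturated carbon that holds H2. In both reactions the H2-C8 bond forms and the H2-C2 bond breaks. In the same step C2-C5 rises to a double bond, as does C4-C7, while C5-C4 drops to a single bond, as does C7-C8. The varied group stands directly on C2, the atom that gives up H2, and none of its own bonds changes as drawn. In each product C8 is a saturated carbon between the untouched vinyl group and a conjugated diene running C7, C4, C5, C2, with the cyclobutyl or benzyl group on C2 at the end of that diene.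

No structure is optimised anew in the solvent model: the geometries are the gas-phase ones; electronic energy and the level B3LYP-D3(BJ)/def2-SVP apply to every barrier here; the two barriers have the same kind of zero: the reactant at its lowest located minimum; gaps of 1.0 kcal/mol or less are left uncalled.

For the cyclobutyl member the barrier in the gas phase is 39.7 kcal/mol, for the benzyl member it is 41.3 kcal/mol; the gap is 1.6 kcal/mol, and the lower barrier is the cyclobutyl member's.

In a conductor-like polarizable continuum model of toluene the calculation gives 40.2 kcal/mol for the cyclobutyl member and 41.6 kcal/mol for the benzyl member; the gap is 1.4 kcal/mol, and the lower barrier is the cyclobutyl member's.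

The cyclobutyl member's barrier moves by +0.5 kcal/mol from the gas phase to the conductor-like model of toluene, the benzyl member's by +0.3 kcal/mol; taken as the benzyl member's barrier less the cyclobutyl member's, the gap is +1.6 kcal/mol in the gas phase and +1.4 kcal/mol in the conductor-like model of toluene, a move of 0.2 kcal/mol.

Among 243 counted pairs that 139 reactions of the class form, a single barrier moves by a median of 0.3 kcal/mol, the gap of a pair by a median of 0.1 kcal/mol, signs left aside; eight of ten gaps stay within 0.2 kcal/mol; 113 of the pairs have a gap that is called in the gas phase: in the conductor-like model of toluene the order is kept in 109 of these, turned round in none and too close to call in 4; the class's count takes in this pair too.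

Should a further pair of this class come up, the gap in the gas phase carries over to the conductor-like model of toluene as it is, within 0.2 kcal/mol in eight cases of ten; the barriers themselves move at least twice as far: 0.3 kcal/mol in the median against 0.1 kcal/mol; what is counted is what the change of medium does to a pair's gap, not the error of the continuum model.

Here the gap moves by 0.2 kcal/mol, which is within the allowance of 0.2 kcal/mol; the cyclobutyl member has the lower barrier in the gas phase and in the conductor-like model of toluene alike: the order holds.

How often such an estimate holds was counted on some computed cases of the class; for further cases it may hold less often.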